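`N#C[C:4]1=[C:6](C#N)[C@@H:7]2[CH2:5][CH2:10][C@H:2]1[CH:3]=[C:8]2c1ccc(F)cc1`

Which bonds have to be made and which broken, at C7-C5, C2-C10 and their neighbours, when you read this reaction from left to right: `N#C[C:4]1=[C:6](C#N)[C@@H:7]2[CH2:5][CH2:10][C@H:2]1[CH:3]=[C:8]2c1ccc(F)cc1>>N#C[c:4]1[c:6](C#N)[cH:7][c:8](-c2ccc(F)cc2)[cH:3][cH:2]1.[CH2:5]=[CH2:10]`? As drawn, from left to right, this step is a retro-Diels-Alder loss of an alkene from a bicyclooctadiene to an arene. Start with the reactant. It is a bicyclic molecule with two bridgehead carbons, C7 and C2, each bearing one hydrogen. What joins them? Three bridges. One runs through C6 and C4, a double bond with a cyano group on each carbon. A second runs through C8 and C3, again a double bond; C8 bears a fluorophenyl group, with the fluorine para to the point of attachment, and C3 bears one hydrogen. The third is C5 and C10, two methylene carbons joined by a single bond, with C5 attached to C7 and C10 attached to C2. Now read the bonds off the two sides. C7-C5 breaks and C2-C10 breaks: these are the two single bonds that tie the third bridge to the bridgeheads. Does any bond form between atoms that were apart? None does: each remaining change is a change of order between atoms already bonded. C10-C5 rises to a double bond, and that pair of carbons leaves as ethene. C7-C6, C7-C8, C4-C2 and C2-C3, drawn single in the reactant, gain double-bond character. C6-C4 and C3-C8 are drawn double in the reactant. What is new in the other product? A benzene ring of six carbons, in which C2, C3 and C7 each bear one hydrogen, C4 and C6 bear neighbouring cyano groups, and C8 bears the fluorophenyl group. The geometries come from B3LYP-D3(BJ)/def2-SVP; the barriers, electronic energies in the gas phase, count from the reactant at its lowest located minimum. -2.7 kcal/mol: by so much this step's barrier moves from B3LYP-D3(BJ)/def2-SVP, 30.9 kcal/mol, to B3LYP-D3(BJ)/def2-TZVP, 28.2 kcal/mol. Over 78 steps of the class, computed alike, that change has a median of -2.5 kcal/mol; its middle eight tenths run from -2.8 kcal/mol to -2.1 kcal/mol: this step lies inside that span. In eight of ten or more of these steps the class's median, added to the barrier at B3LYP-D3(BJ)/def2-SVP, gave the barrier at B3LYP-D3(BJ)/def2-TZVP to within 0.4 kcal/mol: on a next step of the class computed alike allow for that much. On this step itself 30.9 kcal/mol with the median added gives 28.4 kcal/mol, 0.2 kcal/mol from the 28.2 kcal/mol at B3LYP-D3(BJ)/def2-TZVP: within that allowance. B3LYP-D3(BJ)/def2-TZVP puts this step's barrier too low: on the same geometries ωB97M-V/def2-TZVP gives 36.7 kcal/mol.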